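`C/[N:2]=[N+:3](\C)[N-:9]c1ccccc1.Cl[C:4]#[CH:1]>>C[N:2]1[N:3](C)[N:9](c2ccccc2)[C:4](Cl)=[CH:1]1`

`C/[N:2]=[N+:3](\C)[N-:9]C(=O)C(F)(F)F.Cl[C:4]#[CH:1]>>C[N:2]1[N:3](C)[N:9](C(=O)C(F)(F)F)[C:4](Cl)=[CH:1]1`

The pair shown is made of two reactions of a single class: from left to right as drawn, a 1,3-dipolar cycloaddition of an azimine to an alkyne each time.

The single change: the group on N9, a phenyl group in the phenyl member, a trifluoroacetyl group in the trifluoroacetyl member. Left-hand side, both members: two molecules. One is the azimine, an open chain of N2, N3 and N9 with a double bond between N2 and N3, a methyl group on each of those two atoms, a formal plus charge on N3 and a formal minus charge on N9. The other is the alkyne, with hydrogen on C1, chlorine on C4 and a triple bond between them. Right-hand side, both members: one molecule, a five-membered ring of N2, N3, N9, C4 and C1. New bonds on the right: N2-C1 and N9-C4, so two bonds form and the ends of the chain close onto the alkyne carbons. N2-N3 drops to a single bond, and C1-C4 drops to a double bond. The formal charges on N3 and N9 are gone. As drawn, no bond breaks. Where the group sits: directly on N9 on both sides, bonded through its own carbon, so it stands on an atom whose bonds change. In the ring on the right, N9 is the neighbour of N3 and C4.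

For both members the reaction energy is taken between the separate, relaxed molecules of the two sides, right-hand side less left-hand side; two reaction energies within 1.0 kcal/mol of each other are too close to call; otherwise the more negative one is named as the lower; the same structures, optimised at B3LYP-D3(BJ)/def2-SVP, are used for both kinds of energy, and the harmonic frequencies come from that level; only the kind of energy changes; level and medium stay B3LYP-D3(BJ)/def2-SVP and the gas phase; free energy is meant at 298.15 K, with each molecule as an ideal gas at 1 atm; a product that is one molecule has less free motion than the two reactants had, and only the free energy counts that loss of entropy. In electronic energy, -59.8 kcal/mol is computed as the reaction energy of the phenyl member, -65.7 kcal/mol as that of the trifluoroacetyl member: the trifluoroacetyl member is lower in reaction energy by 5.9 kcal/mol. The reaction energies in free energy are -44.3 kcal/mol (the phenyl member) and -48.6 kcal/mol (the trifluoroacetyl member): a difference of 4.3 kcal/mol, and the trifluoroacetyl member lies lower. The trifluoroacetyl member's reaction energy less the phenyl member's equals the energy of an exchange on paper, in which the trifluoroacetyl member's reaction runs forwards and the phenyl member's backwards. As the kind of energy changes, the phenyl member's reaction energy shifts by +15.5 kcal/mol, the trifluoroacetyl member's by +17.1 kcal/mol; with its sign, the difference is -5.9 kcal/mol before and -4.3 kcal/mol after the change, 1.6 kcal/mol apart. For this class the count runs over 570 pairs, which draw on 377 reactions: a reaction energy shifts by 17.1 kcal/mol in the median, a difference by 0.7 kcal/mol (sizes only); eight in ten differences change by 1.3 kcal/mol at most; 447 pairs can be ranked in electronic energy, and in free energy the ranking is unchanged in 418, reversed in 1 and lost, as too close, in 28; this pair is part of that count. For a pair of the class that was not counted, no correction is applied: the difference in electronic energy is taken over in free energy, and eight times out of ten that misses by 1.3 kcal/mol or less; in 418 of the 447 ranked pairs the lower member stays the same; the 0.7 kcal/mol of a difference compares with 17.1 kcal/mol for a reaction energy on its own: at least double; the 1.3 kcal/mol reflects how the differences scatter, not how accurate the harmonic treatment is. For this pair the rule is off by 1.6 kcal/mol, a miss outside the 1.3 kcal/mol that covers eight pairs in ten; and the trifluoroacetyl member keeps the lower reaction energy from electronic energy to free energy.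

How often such an estimate holds was counted on some computed cases of the class; for further cases it may hold less often.

On the same geometries the more reliable ωB97M-V/def2-TZVP gives electronic reaction energies of -61.5 kcal/mol for the phenyl member and -63.2 kcal/mol for the trifluoroacetyl member. In free energy, by the same corrections as above, they become -46.0 kcal/mol for the phenyl member and -46.1 kcal/mol for the trifluoroacetyl member, so there the two reaction energies are too close to rank.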